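The forecaster thought first of the bridge that holds the lactone across the six-membered ring. The step as drawn is `O=C[C@H]1[C@H](c2ccccc2)[C@@H:7]2[C:1](=O)[O:3][C@H:9]1[CH:8]=[CH:2]2>>O=[C:1]=[O:3].O=C[C@H]1[C@H](c2ccccc2)[CH:7]=[CH:2][CH:8]=[CH:9]1`. As drawn, from left to right, this step is a retro-Diels-Alder loss of carbon dioxide from the bicyclic adduct of a 2-pyrone and an alkene. C7 carries the carbonyl carbon C1 and C9 carries the ring oxygen O3, while C2 and C8 share the double bond of the other bridge. The aldehyde sits on the ring carbon next to C9, and the phenyl group sits on the ring carbon next to C7. Going from left to right, C7-C1 and C9-O3 break, C7-C2 and C8-C9 rise to double bonds, and C2-C8 drops to a single bond. O3-C1 rises to a double bond in the carbon dioxide that leaves.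

The forecaster reasoned that the barrier should come from two bonds having to lengthen at once. The forecaster reasoned that the two unlike ends of the bridge should stretch unevenly. The forecaster judged C9-O3 to be the weaker bond of the pair. The forecaster expected the growing double bond at the ring oxygen to help that bond along. The forecaster expected C9-O3 to be stretched further than C7-C1 at the transition state. The forecaster concluded that bonds only partly stretched should mean a central transition state.

Now to the computed structure. The optimised saddle point has a single imaginary frequency of 515i cm-1. Of the stretching of the two breaking bonds in the imaginary mode, C7-C1 makes up 61%.

Take the bond that ties the carbonyl carbon to the ring. The path opens with C7-C1 at 1.52 Å at the reactant end of the path and arrives at C7-C1 at 1.77 Å at the transition state. The forecast of 2.15 Å for C7-C1 was 0.38 Å too long. On the oxygen side the same path starts from C9-O3 at 1.44 Å at the reactant end of the path and arrives at C9-O3 at 2.19 Å at the transition state. For that distance, the forecast of 2.25 Å for C9-O3 was 0.06 Å too long, which counts as a hit.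

Lengths give one view of the saddle point, and electron counts give another. The bond orders are of Wiberg's kind, in the IAO basis and the charges are IAO charges, at B3LYP-D3(BJ)/def2-SVP. At the saddle point the two breaking bonds stand as C7-C1 with a bond order of 0.61 at the transition state and C9-O3 with a bond order of 0.27. C7-C1 has made 35% of its change in bond order, and C9-O3 has made 70% of its change in bond order. The two breaking bonds have made 53% of their change in bond order on average. As to the look of the saddle point, the blind forecast that the transition state would be central holds: the saddle point is central.

Around the ring the same structure shows C7-C2 with a bond order of 1.25 at the transition state, C8-C9 with a bond order of 1.44 and C2-C8 with a bond order of 1.45. Inside the departing fragment sits O3-C1 with a bond order of 1.48. The two atoms of the oxygen side are worth a look as well. The oxygen carries a charge of -0.35 e on O3 at the reactant end of the path and then a charge of -0.45 e on O3 at the transition state. Its carbon partner carries a charge of 0.08 e on C9 at the reactant end of the path and then a charge of 0.04 e on C9 at the transition state.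

That leaves the energies. Energies are given in electronic energy at ωB97M-V/def2-TZVP//B3LYP-D3(BJ)/def2-SVP in the gas phase, unless something else is named, and a barrier is counted from the reactant at its lowest located minimum. For the overall step the calculation arrives at a reaction energy in electronic energy between the separate, relaxed molecules of the two sides at ωB97M-V/def2-TZVP//B3LYP-D3(BJ)/def2-SVP in the gas phase that comes to -3.0 kcal/mol. Getting over the saddle point takes a 39.2 kcal/mol barrier in electronic energy above the reactant at its lowest located minimum at ωB97M-V/def2-TZVP//B3LYP-D3(BJ)/def2-SVP in the gas phase. The blind forecast of 33.0 kcal/mol for the barrier in electronic energy above the reactant at its lowest located minimum at ωB97M-V/def2-TZVP//B3LYP-D3(BJ)/def2-SVP in the gas phase was 6.2 kcal/mol too low.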